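What the forecaster had: the structures, the bonds that change, the level, the medium and the question. What it lacked: every number of the calculation.

The step: `O=[S:2]1(=O)[CH2:4][CH:8]=[CH:10][CH:6]=[C:5](C(F)(F)F)[CH2:7]1>>O=[S:2]=O.FC(F)(F)[C:5](/[CH:6]=[CH:10]\[CH:8]=[CH2:4])=[CH2:7]`. As drawn, from left to right, this step is a cheletropic loss of sulfur dioxide from a 2,7-dihydrothiepine 1,1-dioxide to a hexa-1,3,5-triene whose middle double bond is cis along the chain.

Reading the reactant off the drawing: a seven-membered ring of S2, C4, C8, C10, C6, C5 and C7, with two oxygens on S2. The ring double bonds are C8-C10 and C6-C5, and the trifluoromethyl group stands on C5, right next to C7. C4-S2 and C7-S2 break, and the sulfur leaves with both oxygens as sulfur dioxide. C4-C8, C10-C6 and C5-C7 rise to double bonds, and C8-C10 and C6-C5 drop to single bonds.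

Now the reasoning from those structures alone. The forecaster pictured both carbon-sulfur bonds breaking in one event with the two methylene ends rotating in the same sense. It thought the floppy seven-membered ring would make that rotation cheap. It reasoned that a fully conjugated triene and free sulfur dioxide would be a strong gain, and that these points would keep the barrier down. The forecaster reasoned that density developing at C7 would spread onto C5 and C6, mistakenly in the case of C5, since resonance places such density on C6 and C8 and not on the middle carbon of the allyl unit. It expected the trifluoromethyl group on C5 to press on the methylene at C7 as well. That should leave C7-S2 stretched somewhat further than C4-S2 at the saddle point. The forecaster expected neither bond to be close to rupture there. It also expected the sulfur dioxide to be bent partway to its product shape and the triene to be only partly flattened. The forecaster concluded that this balance would make the transition state central.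

Turning to the optimised structures, the ring has a C4-S2 distance of 1.85 Å at the reactant end of the path and a C7-S2 distance of 1.85 Å. The saddle point has a C4-S2 distance of 2.26 Å at the transition state. The forecast of 2.35 Å for C4-S2 is 0.09 Å longer than the calculated value and counts as a hit. On the other side of the sulfur, the same structure has a C7-S2 distance of 2.45 Å. The forecast of 2.45 Å for C7-S2 is exactly the calculated value and counts as a hit.

Next, the energies. Unless something else is named, an energy here is an electronic energy at ωB97M-V/def2-TZVP on geometries from B3LYP-D3(BJ)/def2-SVP in the gas phase, and a barrier is counted from the reactant at its lowest located minimum. The step as drawn carries a 22.8 kcal/mol reaction energy in electronic energy between the separate, relaxed molecules of the two sides at ωB97M-V/def2-TZVP//B3LYP-D3(BJ)/def2-SVP in the gas phase. The forecaster's guess of a strong gain does not hold in electronic energy at this level: the step is uphill. Two continuum surroundings come next. Going from the gas phase to the SMD (solvation model based on density) continuum model of acetonitrile at B3LYP-D3(BJ)/def2-SVP, in electronic energy, raises the barrier, counted from the reactant at its lowest located minimum, by 1.9 kcal/mol. Going from the gas phase to the SMD (solvation model based on density) continuum model of toluene at B3LYP-D3(BJ)/def2-SVP, in electronic energy, moves the barrier, counted from the reactant at its lowest located minimum, by 0.9 kcal/mol, which counts as about the same. Then the climb itself, across the methods. Keeping the structures of the saddle point and of the minima on both sides as B3LYP-D3(BJ)/def2-SVP gave them, the barrier in electronic energy above the reactant at its lowest located minimum in the gas phase is 20.7 kcal/mol at B3LYP-D3(BJ)/def2-SVP, 31.5 kcal/mol at ωB97X-D/6-311+G(d,p), 30.9 kcal/mol at ωB97X-D/def2-SVP, 36.2 kcal/mol at ωB97X-D/def2-TZVP and 37.5 kcal/mol at ωB97M-V/def2-TZVP. The blind forecast of 27.0 kcal/mol for the barrier in electronic energy above the reactant at its lowest located minimum at ωB97M-V/def2-TZVP//B3LYP-D3(BJ)/def2-SVP in the gas phase lies 10.5 kcal/mol under the calculated value.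

Now the bonding at the saddle point. The path runs in two stages through a single transition state, with no minimum between them. Bond orders are Wiberg bond orders in the IAO basis and charges are IAO charges, at B3LYP-D3(BJ)/def2-SVP. For the two breaking bonds, the bond order of C4-S2 at the transition state, 0.33, is larger than that of C7-S2, 0.23. Along the carbon chain the saddle point has a bond order of 1.46 for C4-C8 at the transition state, a bond order of 1.52 for C10-C6 and a bond order of 1.52 for C5-C7. The remaining pair shows a bond order of 1.35 for C8-C10 and a bond order of 1.28 for C6-C5.

On the sulfur, S2 with a charge of 1.91 e at the reactant end of the path stands against S2 with a charge of 1.49 e at the transition state. At one methylene end, C4 with a charge of -0.45 e at the reactant end of the path stands against C4 with a charge of -0.34 e at the transition state. At the other, C7 with a charge of -0.45 e at the reactant end of the path stands against C7 with a charge of -0.31 e at the transition state.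

How far have the breaking bonds come? C4-S2 has made 57% of its change in bond order, and C7-S2 has made 68% of its change in bond order. On average the two breaking bonds stand at 63% of their change in bond order. The blind forecast that the transition state would be central does not hold: this is a late transition state.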